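How high is the barrier when this ring folds out of its starting shape? Here is the molecule: `c1ccc[c:2](c1CC)[C@H:1]1[C@@H:9]([C@H:4]([c:10]2ccccc2)[N:5]([CH2:7][CH2:3]1)[CH2:8]c1cccnc1)[CH2:6]O`. The origin of both energies and geometries is a neural network potential, OrbMol v2. The part that moves is the saturated ring C3-C7-N5-C4-C9-C1, with N5 as its only nitrogen. The motion is a piperidine ring leaving its chair. Now walk round the ring and see what rides on it. N5 carries a pyridylmethyl arm through C8, and C8 meets the pyridine ring at a carbon with a single carbon between it and the ring nitrogen. C4 carries a phenyl ring through C10. C9 carries a hydroxymethyl group through C6, ending in a free hydroxyl. C1 carries a phenyl ring through C2, with an ethyl group on the ring carbon next to C2. C3 and C7 are plain methylene carbons with nothing on them. C9 sits between C4 and C1, which puts the carbon-borne groups on neighbouring atoms, with N5 bonded to C4 at the end of that run.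

The drawing leaves some questions open. Which way does each group point at the start? Which chair does the path begin from, and where does the ring go? Does N5 change shape along the way? How far does the ring pucker at the top of the path?

The chair is the one in which C8 on N5 is axial, C10 on C4 is axial, C6 on C9 is equatorial and C2 on C1 is equatorial. The path starts from this chair, which need not be the lower one. The ring begins as a chair and ends as a twist-boat. The potential approximates ωB97M-V in def2-TZVPD. At the saddle point the sum of the three bond angles at N5 comes to 341°; it is about 340° in the chair and about 340° in the twist-boat. The ring's puckering amplitude reads 0.56 Å in the transition structure, against 0.53 Å in the chair and 0.75 Å in the twist-boat. Numbers mean gas-phase electronic energy, counted from the starting minimum. The climb costs a barrier of 8.6 kcal/mol. The barrier belongs to a single starting conformer. Behind the top lies a return barrier of 5.0 kcal/mol. Counted from the start, the final form is 3.6 kcal/mol higher. Other ways out of this chair, and the other chair, were not computed.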